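Look first at what is drawn: `c1(cn([C@H]2[C@H](O)[C@@H]([C@H](O2)CO)O)c([cH:5][c:9]1[O:6][C:3](C)([CH:1]=[CH2:2])C)=O)-c1ccccc1>>c1cc(C2[C:9](=[O:6])[C@H:5](C(=O)N(C=2)[C@H]2[C@@H]([C@H](O)[C@H](O2)CO)O)[CH2:2][CH:1]=[C:3](C)C)ccc1`. On the left, C3 carries two methyl groups and a vinyl group made of C1 and C2, and it is bonded to O6. O6 sits on the ring carbon C9. C5 is a ring carbon bearing hydrogen, and it stands next to C9 on one side. The ring carbon on the other side of C9 carries a phenyl group.

Which bonds have to change? C2-C5 forms and C3-O6 breaks. Compare the two drawings and you also see that C9-C5 turns into a single bond, O6-C9 rises to a double bond, C1-C3 becomes double, and C2-C1 falls to a single bond. Read left to right, the step is the Claisen rearrangement of an allyl aryl ether.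

What should you expect from these structures? The forecaster reasoned that a tertiary C3 would weaken the breaking bond. The forecaster thought that the ring nitrogen would push electrons toward C5 and make it a good nucleophile for C2. The forecaster expected these features to bring the barrier below that of a plain phenyl allyl ether. The forecaster expected C3-O6 to be strongly stretched at the saddle point; it expected C2-C5 to be long as well.

Now, what does the transition state look like? The optimised structure has lengths of 2.26 Å for C2-C5 and 2.06 Å for C3-O6 in the transition state. The forecast of 2.45 Å for C2-C5 was 0.19 Å too long. For the breaking bond, the guess of 2.20 Å for C3-O6 proved 0.14 Å too long. For comparison, the reactant has C3-O6 at 1.46 Å at the path's reactant end, and you find C2-C5 of length 1.56 Å at the path's end.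

How far have the bonds changed? Bond orders are Wiberg values, computed with GFN2-xTB. The saddle point has a bond order of 0.30 for C2-C5 in the transition structure and a bond order of 0.30 for C3-O6. Within the ring portion you read a bond order of 1.28 for C9-C5 and a bond order of 1.43 for O6-C9. The allyl portion shows a bond order of 1.35 for C1-C3 and a bond order of 1.55 for C2-C1.

So how large is the barrier? To answer that you need the terms of the energies: the zero is the starting minimum, in gas-phase electronic energy, unless said otherwise. The origin of coordinates and energies is a neural network potential, OrbMol v2. The calculation assigns this step a 25.5 kcal/mol barrier. The blind forecast of 27.0 kcal/mol for the barrier turned out 1.5 kcal/mol too high. And where does the step finish? The two sides are separated by a reaction energy that comes to -8.3 kcal/mol between the two end minima. The path started from one starting conformer. The potential approximates ωB97M-V in def2-TZVPD. The energy of the saddle point was lowered by three tenths of a kcal/mol, to match DFT on steps of this kind.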